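Question: what does "the barrier" mean for the addition of `[CH2:5]=[N+:2]=[N-:6]` to `[CH2:4]=[CH:8]COC`, and how high is it under each convention?

Read the structures as drawn. In the alkene, C8 carries the methoxymethyl group and C4 is an unsubstituted methylene end. In the other partner, C5 is a methylene carbon bound to the central N2, and N6 is the terminal nitrogen with the formal negative charge. The bonds C5-C8 and N6-C4 form, giving `COCC1CN=NC1`, and the reacting atoms make a ring of five atoms at the transition state.

The forecaster reasoned that the methoxymethyl group would neither activate the alkene nor get in the way. It reasoned that a plain alkene should react comparatively slowly with this nucleophilic partner, so a middling barrier was expected. For the reaction energy the forecaster argued that two pi bonds would be traded for two sigma bonds, and a strong release of energy was expected.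

Now the convention: barriers are counted from the separated molecules; unless something else is named they are given in electronic energy, in the gas phase, at ωB97M-V/def2-TZVP//B3LYP-D3(BJ)/def2-SVP. The saddle point then stands at a barrier in electronic energy above the separated molecules at ωB97M-V/def2-TZVP//B3LYP-D3(BJ)/def2-SVP in the gas phase that comes to 15.0 kcal/mol. The blind forecast of 17.0 kcal/mol for the barrier in electronic energy above the separated molecules at ωB97M-V/def2-TZVP//B3LYP-D3(BJ)/def2-SVP in the gas phase was 2.0 kcal/mol too high, which counts as a hit. The product side lies at a reaction energy in electronic energy between the separate, relaxed molecules of the two sides at ωB97M-V/def2-TZVP//B3LYP-D3(BJ)/def2-SVP in the gas phase that comes to -40.5 kcal/mol. On that second quantity, the blind forecast of -40.0 kcal/mol for the reaction energy in electronic energy between the separate, relaxed molecules of the two sides at ωB97M-V/def2-TZVP//B3LYP-D3(BJ)/def2-SVP in the gas phase was 0.5 kcal/mol too high, which counts as a hit.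

Next, the kind of energy. With vibrations included, going from electronic energy to electronic energy with zero-point energy at B3LYP-D3(BJ)/def2-SVP in the gas phase raises the barrier, counted from the separated molecules, by 2.0 kcal/mol. One step on, going from electronic energy to enthalpy at B3LYP-D3(BJ)/def2-SVP in the gas phase moves the barrier, counted from the separated molecules, by 1.0 kcal/mol, which counts as about the same. The harmonic free energy leads to a barrier in free energy (harmonic, 1 atm) above the separated molecules at ωB97M-V/def2-TZVP//B3LYP-D3(BJ)/def2-SVP in the gas phase that comes to 28.4 kcal/mol. The treatment of low modes after Grimme gives each vibration an entropy between that of a harmonic oscillator and that of a free rotor, closer to the rotor the softer the vibration, while zero-point energy and enthalpy stay harmonic. Treated so, the same saddle point has a barrier in free energy (low modes after Grimme, 1 atm) above the separated molecules at ωB97M-V/def2-TZVP//B3LYP-D3(BJ)/def2-SVP in the gas phase that comes to 28.6 kcal/mol. Changing the standard state yields a barrier in free energy (low modes after Grimme, 1 M) above the separated molecules at ωB97M-V/def2-TZVP//B3LYP-D3(BJ)/def2-SVP in the gas phase that comes to 26.7 kcal/mol.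

Finally, the starting point of the count. The two partners form a complex, and from it the calculation finds a barrier in electronic energy above the complex of the two partners at ωB97M-V/def2-TZVP//B3LYP-D3(BJ)/def2-SVP in the gas phase that comes to 18.5 kcal/mol. As free energy, the same count has a barrier in free energy (low modes after Grimme, 1 atm) above the complex of the two partners at ωB97M-V/def2-TZVP//B3LYP-D3(BJ)/def2-SVP in the gas phase that comes to 21.8 kcal/mol. At the level of the geometry, counted from the complex of the two partners the barrier in electronic energy at B3LYP-D3(BJ)/def2-SVP in the gas phase is 5.7 kcal/mol higher than counted from the separated molecules. One caution: in a basis of this size each partner borrows the other's basis functions once the two are close, which lowers the complex and the transition state by a few kcal/mol against the separated molecules (basis-set superposition).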